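Question: which bonds does the step make and break, between which atoms, and what does the calculation give for its two sides? The groups at the reacting atoms can be read from the drawn reaction, `C[N+:1](=[CH2:6])[CH-:9]/[CH:7]=[C:8](/c1ccc(Br)cc1)[CH3:2]>>C[N:1]([CH3:6])/[CH:9]=[CH:7]\[C:8](c1ccc(Br)cc1)=[CH2:2]`. As drawn, from left to right, this step is a [1,6] shift of hydrogen from a methyl group, cis to the dipole on the far carbon of the vinyl group, to the methylene end of a vinyl azomethine ylide, giving an N-methyl-1-aminodiene. In the reactant, H2 is one of three hydrogens on the methyl carbon C2, and C2 is attached to C8, the alkene carbon that bears the bromophenyl group. The other reacting carbon, C6, is a methylene carbon double-bonded to N1. That nitrogen carries the formal positive charge and a methyl group. The formal negative charge stands on C9, the ylide carbon between N1 and the vinyl group, whose double bond joins C7 and C8. The product is a neutral aminodiene with no formal charge on any atom. Its nitrogen N1 carries two methyl groups, and C6 is one of them. Its diene runs from the methylene end C2 through C8 and C7 to C9, the diene carbon bonded to N1. One new bond appears on the product side: H2-C6 forms. One is lost in the same step: H2-C2 breaks. The double bonds are redrawn as well: N1-C6 drops to a single bond, C8-C7 drops to a single bond, C2-C8 rises to a double bond and C7-C9 rises to a double bond. The geometries, the harmonic frequencies and the energies all come from one level, B3LYP-D3(BJ)/def2-SVP in the gas phase; the two reaction energies told here are taken between the reactant and the product, each at its lowest located minimum, as the product side's energy less the reactant side's; throughout this class one molecule becomes another. This step has an electronic reaction energy of -18.1 kcal/mol; with zero-point energy it stands at -17.3 kcal/mol: a correction of +0.8 kcal/mol. Every vibration keeps some energy even at absolute zero, its zero-point energy, and the correction is the change of that energy; as many molecules leave as entered, and what changes is how stiff the vibrations are. Class aside, over 17,607 computed steps in which one molecule becomes another, none larger than 26 non-hydrogen atoms, the median of the corrections is 0.0 kcal/mol and four in five fall between -0.9 kcal/mol and +1.9 kcal/mol; for a step whose class is not counted, that gives the rule by the count of molecules: the electronic reaction energy as it stands, margin 1.9 kcal/mol. Narrowed to this class (127 counted steps) the median correction is +1.0 kcal/mol and four in five fall between +0.6 kcal/mol and +1.6 kcal/mol; this step's own correction lies inside that range. Knowing the class sharpens the estimate: add 1.0 kcal/mol to the electronic reaction energy of a further step to reach the one with zero-point energy, margin 0.6 kcal/mol, and at least four in five of the counted corrections lie that near the median; it is the correction's spread that the margin measures: how accurate the reaction energy is at this level is another matter; the class's margin, 0.6 kcal/mol, is more than half of its median correction's 1.0 kcal/mol: the class's rule tells the sign of the correction rather than its size. Worked on this step, the rule by the count of molecules keeps -18.1 kcal/mol; the calculation has -17.3 kcal/mol; the two lie 0.8 kcal/mol apart, inside the count's margin of 1.9 kcal/mol. By the class's rule the estimate is -18.1 kcal/mol plus 1.0 kcal/mol, or -17.1 kcal/mol: a gap of 0.2 kcal/mol to the computed -17.3 kcal/mol, inside that rule's margin of 0.6 kcal/mol; of the two the class's rule lands nearer.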